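`[CH2:3]=[N+:4]=[N-:2].C1CC[C:8](C2OCCO2)=[CH:6]C1`

Note to self: read the drawn structures before anything else. C8 carries the dioxolane ring, attached through that ring's carbon between the two oxygens, and C8 also belongs to the carbocycle, so it has no hydrogen on it. Its double-bond partner C6 sits in the same carbocycle and has one hydrogen. Apart from the dioxolane, the neighbours of C8 and C6 are methylene groups of that carbocycle. On the other molecule, C3 is a bare methylene end with two hydrogens, bonded to N4, the central nitrogen with the formal plus charge. N2 is the terminal nitrogen with the formal minus charge.

The whole reaction as drawn: `[CH2:3]=[N+:4]=[N-:2].C1CC[C:8](C2OCCO2)=[CH:6]C1>>C1CC[C@:8]2(C3OCCO3)[CH2:3][N:4]=[N:2][C@@H:6]2C1`.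

The step drawn here, read from left to right, is a 1,3-dipolar cycloaddition of a diazo compound to an alkene.

Reading across the arrow, C3-C8 forms and N2-C6 forms. The new ring holds C3, N4, N2, C6 and C8. C3-N4 drops to a single bond, and C8-C6 drops to a single bond. In the product, C3 is a methylene between C8 and N4, and C6 has its hydrogen and a bond to N2. C8 ends up with four carbon neighbours: C3, C6, the dioxolane carbon and a methylene of the carbocycle. The dioxolane ring itself is drawn the same on both sides.

The setting, unless another is named: electronic energy, B3LYP-D3(BJ)/def2-SVP, the gas phase, with a barrier measured from the complex of the two partners. By bond order is meant the Wiberg bond order in the IAO basis.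

On the path, the atoms to watch are C3 and C8 on one side, N2 and C6 on the other. At 1% of the stretch of the path in which the bonds change, the electronic energy at B3LYP-D3(BJ)/def2-SVP in the gas phase is 12.5 kcal/mol above the complex of the two partners, with C3-C8 at 2.66 Å (bond order 0.05), N2-C6 at 2.62 Å (0.05).

Where does the transition state lie? The transition state comes at 38% of the stretch of the path in which the bonds change.

How high is it? The calculation gives a 22.4 kcal/mol barrier at B3LYP-D3(BJ)/def2-SVP in the gas phase, in electronic energy, above the complex of the two partners. Next to it stands a 24.0 kcal/mol barrier at ωB97M-V/def2-TZVP//B3LYP-D3(BJ)/def2-SVP in the gas phase, in electronic energy, above the complex of the two partners.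

How far have the two forming bonds come there? At the transition state the two forming bonds stand, on average, at 34% of their change in bond order; under 40% counts as early and over 60% as late, so it is early; the per cent of the stretch measures something else, the place on the way. Along the path the bonds change in one stage.

Back to the same atoms, C3 with C8 and N2 with C6, at the next point worth noting. At 48% of the stretch of the path in which the bonds change, the electronic energy at B3LYP-D3(BJ)/def2-SVP in the gas phase is 21.0 kcal/mol above the complex of the two partners, with C3-C8 at 2.09 Å (bond order 0.51), N2-C6 at 2.19 Å (0.44). The point at 48% of that stretch is not the path's end: its energy stands 45.4 kcal/mol above the minimum at the product end of the path. The step has a -24.4 kcal/mol reaction energy at B3LYP-D3(BJ)/def2-SVP in the gas phase, in electronic energy, between the minima at the two ends of the path. B3LYP-D3(BJ)/def2-SVP puts this step's reaction energy too high: on the same geometries ωB97M-V/def2-TZVP gives -32.3 kcal/mol.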